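Take the step as drawn, `Clc1ccccc1[N:6]=[N+:1]=[N-:9].C/[CH:2]=[CH:4]/[N+](=O)[O-]>>C[C@@H:2]1[N:6](c2ccccc2Cl)[N:1]=[N:9][C@H:4]1[N+](=O)[O-]`, and ask what sits on the reacting atoms. N6 carries a chlorophenyl ring, with the chlorine on the ring carbon next to the one that holds N6. N9 is the end of the azide chain and carries no group. C2 carries a methyl group, and C4 carries the nitro group. Two new bonds form: N6-C2 and N9-C4. The product as drawn holds a five-membered ring.

As drawn, from left to right, this step is a 1,3-dipolar cycloaddition of an azide to an alkene.

What would you forecast from these structures alone? The forecaster reasoned that the azide's highest occupied orbital should pair with the alkene's lowest unoccupied orbital. The forecaster mistakenly took that pairing to put N9 on C2, but it puts N6, the azide's nucleophilic end, on C2 and so N9 on C4. From that mistaken premise the forecaster concluded that N9 on C4 would be the mismatched orientation with a somewhat higher barrier. For the whole step the forecaster reasoned that two new single bonds would replace two pi bonds. It expected a moderately exothermic step because the nitro group should weaken the alkene pi bond.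

So how high is the barrier? Unless the sentence names something else, read every energy as electronic energy at ωB97M-V/def2-TZVP on geometries from B3LYP-D3(BJ)/def2-SVP in the gas phase and every barrier as measured from the separated molecules. The calculation finds a 15.0 kcal/mol barrier at ωB97M-V/def2-TZVP//B3LYP-D3(BJ)/def2-SVP in the gas phase, in electronic energy, above the separated molecules. For the height of this barrier, the blind forecast of 19.0 kcal/mol for the barrier in electronic energy above the separated molecules at ωB97M-V/def2-TZVP//B3LYP-D3(BJ)/def2-SVP in the gas phase lies 4.0 kcal/mol over the calculated value.

What happens when you leave the bare electronic energy? Next comes a 16.2 kcal/mol barrier at ωB97M-V/def2-TZVP//B3LYP-D3(BJ)/def2-SVP in the gas phase, in electronic energy with zero-point energy, above the separated molecules. Then you meet a 15.6 kcal/mol barrier at ωB97M-V/def2-TZVP//B3LYP-D3(BJ)/def2-SVP in the gas phase, in enthalpy, above the separated molecules. The third stop is a 29.8 kcal/mol barrier at ωB97M-V/def2-TZVP//B3LYP-D3(BJ)/def2-SVP in the gas phase, in free energy (harmonic, 1 atm), above the separated molecules.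

The treatment of low modes after Grimme gives each vibration an entropy between that of a harmonic oscillator and that of a free rotor, closer to the rotor the softer the vibration, while zero-point energy and enthalpy stay harmonic. That treatment yields a 30.5 kcal/mol barrier at ωB97M-V/def2-TZVP//B3LYP-D3(BJ)/def2-SVP in the gas phase, in free energy (low modes after Grimme, 1 atm), above the separated molecules. The standard state is the remaining choice, and the harmonic treatment shows a 27.9 kcal/mol barrier at ωB97M-V/def2-TZVP//B3LYP-D3(BJ)/def2-SVP in the gas phase, in free energy (harmonic, 1 M), above the separated molecules. The treatment after Grimme then shows a 28.6 kcal/mol barrier at ωB97M-V/def2-TZVP//B3LYP-D3(BJ)/def2-SVP in the gas phase, in free energy (low modes after Grimme, 1 M), above the separated molecules.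

From where do you count? The other zero is the complex of the two partners, and here you read a 21.9 kcal/mol barrier at ωB97M-V/def2-TZVP//B3LYP-D3(BJ)/def2-SVP in the gas phase, in electronic energy, above the complex of the two partners. In free energy you read a 24.5 kcal/mol barrier at ωB97M-V/def2-TZVP//B3LYP-D3(BJ)/def2-SVP in the gas phase, in free energy (harmonic, 1 atm), above the complex of the two partners. Counted from the complex of the two partners the barrier in electronic energy at B3LYP-D3(BJ)/def2-SVP in the gas phase is 8.6 kcal/mol higher than counted from the separated molecules. The depth of the complex is no sharp number here: in a double-zeta basis close partners borrow each other's basis functions, and that lowers both the complex and the transition state by a few kcal/mol against the separated molecules.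

Where does the step lead? The computed step has a reaction energy of -29.6 kcal/mol at ωB97M-V/def2-TZVP//B3LYP-D3(BJ)/def2-SVP in the gas phase, in electronic energy, between the separate, relaxed molecules of the two sides. The computed path shows a reaction energy of -21.6 kcal/mol at ωB97M-V/def2-TZVP//B3LYP-D3(BJ)/def2-SVP in the gas phase, in electronic energy, between the minima at the two ends of the path. The same path also shows a reaction energy of -15.0 kcal/mol at B3LYP-D3(BJ)/def2-SVP in the gas phase, in electronic energy, between the minima at the two ends of the path. The blind forecast of -25.0 kcal/mol for the reaction energy in electronic energy between the separate, relaxed molecules of the two sides at ωB97M-V/def2-TZVP//B3LYP-D3(BJ)/def2-SVP in the gas phase lies 4.6 kcal/mol over the calculated value.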